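Across `C[C:3](=[O:9])[N:7](C)[Si:4](C)(C)c1cccnc1>>C/[C:3]([O:9][Si:4](C)(C)c1cccnc1)=[N:7]\C`, Si4-O9 forms and Si4-N7 breaks.

As drawn, from left to right, this step is a 1,3-shift of a silyl group from nitrogen to oxygen.

What is the molecule on the left? It is an amide. C3 carries a methyl group and a double bond to O9, and its third bond runs to N7. N7 carries a methyl group as well as Si4. The silicon atom has four substituents: N7, two methyl groups and a pyridine ring, bound through a ring carbon meta to the ring nitrogen.

What stands on the right? It is an isomer of the amide, with the same atoms in a new connection. O9 now links C3 to Si4, and N7 has C3 and its methyl group as its two partners.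

What becomes of the unit between the two silicon positions? N7, C3 and O9 form a chain of three atoms, with Si4 at its nitrogen end on the left and at its oxygen end on the right. N7-C3 rises to a double bond, and C3-O9 drops to a single bond.

Does either side carry a charge? Both molecules are neutral as drawn, with no formal charge on any atom.

Reaction energies are differences between the reactant and the product, each at its lowest located minimum; the comparison is of electronic energies in the gas phase; both levels are run on one set of geometries, from B3LYP-D3(BJ)/def2-SVP.

At B3LYP-D3(BJ)/def2-SVP this step's reaction energy is 4.2 kcal/mol; at ωB97M-V/def2-TZVP it is 2.7 kcal/mol: a shift of -1.5 kcal/mol.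

In this class, with 198 steps counted, shifts run from -2.9 kcal/mol to -1.3 kcal/mol in eight cases of ten, with a median of -1.7 kcal/mol; this step is among those counted and lies inside that span.

For a further step in this class, take 1.7 kcal/mol off the value at B3LYP-D3(BJ)/def2-SVP, and the result estimates that step's reaction energy at ωB97M-V/def2-TZVP, usually to within 1.2 kcal/mol, that span's farthest reach from its median; that margin is on the change of level alone.

Applied to this step, the rule turns 4.2 kcal/mol into 2.5 kcal/mol (less 1.7 kcal/mol), where ωB97M-V/def2-TZVP gives 2.7 kcal/mol; the difference, 0.2 kcal/mol, is inside the margin.

How often such an estimate holds was counted on some computed cases of the class; for further cases it may hold less often.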